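What can be trusted before any energy is named? Only the structures: `CS(=O)(=O)[C:9]([CH:5]=[CH2:7])=[CH2:3].CCOC[CH:4]=[O:2]>>CCOC[C@@H:4]1[CH2:3][C:9](S(C)(=O)=O)=[CH:5][CH2:7][O:2]1`. A methylsulfonyl group stands on C9, and C9 is bonded to two reacting neighbours' carbons: the methylene end C3 by a double bond and C5 by a single bond. C5 carries one hydrogen and is double-bonded to the other methylene end, C7. In the second molecule, C4 is the aldehyde carbon, O2 is its oxygen, and an ethoxymethyl group sits on C4.

As drawn, from left to right, this step is a hetero-Diels-Alder reaction of a diene with a heterodienophile.

Which bonds have to form? C3-C4 forms and C7-O2 forms, so a ring of six atoms closes in the product: O2, C4, C3, C9, C5, C7. C4-O2 drops to a single bond, as do C3-C9 and C5-C7, while C9-C5 rises to a double bond. The methylsulfonyl group stays on C9.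

In the calculation, the reacting atoms at the saddle point form a ring of six atoms, in the endo shape. That saddle point and the minima on both sides were optimised at B3LYP-D3(BJ)/def2-SVP, and every other level here is a single point on those geometries. Two things remain open. How high is the barrier, and how far does its number differ from level to level?

The level is B3LYP-D3(BJ)/def2-SVP in the gas phase, the energies are given in electronic energy and a barrier is counted from the separated molecules, unless something else is named. The geometry's own level gives a barrier that comes to 11.2 kcal/mol in electronic energy above the separated molecules at B3LYP-D3(BJ)/def2-SVP in the gas phase. A sceptic asks for a second opinion on the same structures, and the calculation returns a barrier that comes to 17.5 kcal/mol in electronic energy above the separated molecules at M06-2X/6-311+G(d,p)//B3LYP-D3(BJ)/def2-SVP in the gas phase. A third opinion is a barrier that comes to 15.7 kcal/mol in electronic energy above the separated molecules at PBE0-D3(BJ)/def2-TZVP//B3LYP-D3(BJ)/def2-SVP in the gas phase.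

What of the two ends of the step? The geometry's own level gives a reaction energy that comes to -32.5 kcal/mol in electronic energy between the separate, relaxed molecules of the two sides at B3LYP-D3(BJ)/def2-SVP in the gas phase. Next comes a reaction energy that comes to -32.6 kcal/mol in electronic energy between the separate, relaxed molecules of the two sides at M06-2X/6-311+G(d,p)//B3LYP-D3(BJ)/def2-SVP in the gas phase. Then comes a reaction energy that comes to -34.9 kcal/mol in electronic energy between the separate, relaxed molecules of the two sides at PBE0-D3(BJ)/def2-TZVP//B3LYP-D3(BJ)/def2-SVP in the gas phase.

How large is each shift in the barrier, taken against the geometry's own level? For the second opinion, going from B3LYP-D3(BJ)/def2-SVP to M06-2X/6-311+G(d,p)//B3LYP-D3(BJ)/def2-SVP, in electronic energy in the gas phase, raises the barrier, counted from the separated molecules, by 6.3 kcal/mol. For the third, going from B3LYP-D3(BJ)/def2-SVP to PBE0-D3(BJ)/def2-TZVP//B3LYP-D3(BJ)/def2-SVP, in electronic energy in the gas phase, raises the barrier, counted from the separated molecules, by 4.5 kcal/mol.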